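Here is the reaction on the board: `CC(C)C[C:4]([C:2](C)=[O:5])=[C:3](C)[CH3:1]>>CC(C)C/[C:4](=[C:2](\C)[OH:5])[C:3](C)=[CH2:1]`. What sits at the reacting atoms? You find C1 as a methyl carbon on C3, and H1 is one of its three hydrogens. C3 carries another methyl group and is double-bonded to C4. C4 bears an isobutyl group and C2. C2 is the carbonyl carbon, with a methyl group of its own and O5 as its oxygen. As drawn, from left to right, this step is a [1,5] sigmatropic shift of hydrogen from a methyl group, cis to the carbonyl group, to the oxygen of an enone or enal, giving a dienol. Which bonds change? Take the travelling hydrogen: the H1-C1 bond breaks and the H1-O5 bond forms. And the carbon chain between those two ends? C1-C3 rises to a double bond, C3-C4 drops to a single bond, C4-C2 rises to a double bond, and C2-O5 drops to a single bond. What is new in the dienol `[CH2:1]=[C:3](C)/[C:4](CC(C)C)=[C:2](/C)[OH:5]`? You now have a hydroxyl group on C2, and C1 has become a methylene end. Both barriers are electronic energies in the gas phase, counted from the reactant at its lowest located minimum, on geometries from B3LYP-D3(BJ)/def2-SVP. 26.4 kcal/mol at B3LYP/def2-SVP, 26.6 kcal/mol at B3LYP-D3(BJ)/def2-SVP: this step's barrier moves by +0.2 kcal/mol between the two. In its class 225 steps are computed alike, median move -0.3 kcal/mol; the middle eight tenths reach from -0.6 kcal/mol to +0.2 kcal/mol: this step lies at the upper edge of that span. The class's median move is small, -0.3 kcal/mol, so it is the allowance that counts; for a next step computed alike expect the barrier at B3LYP-D3(BJ)/def2-SVP within 0.5 kcal/mol of its barrier at B3LYP/def2-SVP plus the class's median: eight of ten or more of the counted steps lay inside. This step's own barriers, 26.4 kcal/mol at B3LYP/def2-SVP and 26.6 kcal/mol at B3LYP-D3(BJ)/def2-SVP, differ by 0.2 kcal/mol; the sum with the median is 26.1 kcal/mol, 0.5 kcal/mol the distance left: within the allowance; for this one step adding the median widens the miss. This step is itself among the 225 steps counted.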